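What barrier does this hydrogen shift have, and what should I allow for on a next step of its class?

Good question, and the drawing comes first: read off which groups stand on the reacting atoms in `c1ccc(C2([S@H+:8][SiH2-:4])CC2)cc1>>c1ccc(C2([S:8][SiH3:4])CC2)cc1`. As drawn, from left to right, this step is a shift of a hydrogen from sulfur to silicon in the Lewis adduct of a silylene with a single thiol molecule, the second half of the insertion into the S-H bond, computed in the gas phase. In the reactant, S8 is bonded to three atoms: H8, Si4 and a carbon of the cyclopropane ring. That ring carbon also bears a phenyl group and no hydrogen. S8 carries a formal positive charge. Its neighbour Si4 carries a formal negative charge and bears two hydrogens. One bond breaks, S8-H8, and one new bond forms, Si4-H8. What is new in the product is the Si4-H8 bond: Si4 now bears three hydrogens, S8 bears Si4 and the ring carbon, and both formal charges are gone.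

Counted from the reactant at its lowest located minimum: electronic energies, gas phase, geometries from B3LYP-D3(BJ)/def2-SVP throughout. This step's barrier reads 15.4 kcal/mol at B3LYP-D3(BJ)/def2-SVP and 19.8 kcal/mol at ωB97M-V/def2-TZVP, a move by +4.4 kcal/mol. The 141 steps of its class computed alike show +3.7 kcal/mol in the median for that change, eight of ten between +2.9 kcal/mol and +4.8 kcal/mol: this step lies inside that span. On a next step computed alike the B3LYP-D3(BJ)/def2-SVP barrier and the class's median together estimate the barrier that ωB97M-V/def2-TZVP would give, allowance 1.1 kcal/mol: the sum lay that near in eight of ten or more of the steps counted. With nothing added this step's barrier at B3LYP-D3(BJ)/def2-SVP lies 4.4 kcal/mol from the one at ωB97M-V/def2-TZVP; the class's median brings it to 19.1 kcal/mol, which is 0.7 kcal/mol off: within the allowance. The 141 steps counted include this step.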